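The forecaster thought of a concerted carboxylation of an enol-type carbon by carbon dioxide. Let us write down who is who: partner A is `C=[C:1]=[C:6]([OH:3])ON`, which bears C1, O3, H3 and C6, and partner B is `O=[C:2]=[O:8]`, which bears C2 and O8.

We can read the rest off the drawing. C1 is the middle carbon of a cumulated chain, with a methylene end on one side and C6 on the other. C6 carries the aminooxy group and the hydroxyl oxygen O3, and O3 carries H3. C2-C1 and O8-H3 form, and O3-H3 breaks. C6-O3 rises to a double bond, C6-C1 drops to a single bond and C2-O8 drops to a single bond. Going around the atoms C1, C2, O8, H3, O3 and C6, we count a ring of six at the transition state.

With that on the board, we can retell the argument. The forecaster reasoned that C1 would attack C2 while H3 migrated from O3 to O8. The forecaster argued that the groups on C6 would push electron density toward C1. The forecaster judged carbon dioxide to be a weak electrophile that would have to bend at the transition state. The forecaster reasoned that a proton passing between two oxygens would carry its own cost. The forecaster expected the allenic nucleophile and the favourable product to lower the barrier only somewhat. The forecaster pictured C2-C1 near the usual forming distance to a bent carbon dioxide. The forecaster pictured H3 roughly midway between the two oxygens and expected a clearly stretched O3-H3. The forecaster assumed a step exothermic but not strongly so. The forecaster reasoned that bond formation and proton transfer would both be partly advanced. The forecaster concluded that the transition state should be central.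

Now we leave that argument and go to the calculation. What follows is electronic energy at ωB97M-V/def2-TZVP on geometries from B3LYP-D3(BJ)/def2-SVP in the gas phase wherever nothing else is named, with each barrier counted from the complex of the two partners. For the two molecules on their own, we write down the HOMO of partner A at -5.6 eV at B3LYP-D3(BJ)/def2-SVP and the LUMO of partner A at -0.1 eV at B3LYP-D3(BJ)/def2-SVP. Next to them go the HOMO of partner B at -10.2 eV at B3LYP-D3(BJ)/def2-SVP and the LUMO of partner B at 0.8 eV at B3LYP-D3(BJ)/def2-SVP. The gap from the HOMO of partner B to the LUMO of partner A at B3LYP-D3(BJ)/def2-SVP, 10.1 eV, is larger than the gap from the HOMO of partner A to the LUMO of partner B at B3LYP-D3(BJ)/def2-SVP, 6.4 eV.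

What does it cost to reshape the two partners? The electronic distortion energy of partner A at B3LYP-D3(BJ)/def2-SVP in the gas phase, 9.9 kcal/mol, is smaller than that of partner B, 12.6 kcal/mol. Set against these costs stands an electronic interaction energy of -20.4 kcal/mol between the two distorted partners at the transition state at B3LYP-D3(BJ)/def2-SVP in the gas phase. The ledger closes like this: the 9.9 kcal/mol of electronic energy to distort partner A, the 12.6 kcal/mol of electronic energy to distort partner B and the electronic interaction energy of -20.4 kcal/mol between them add up to the barrier of 2.1 kcal/mol in electronic energy above the separated molecules at B3LYP-D3(BJ)/def2-SVP in the gas phase. For the step itself, the calculation arrives at a barrier in electronic energy above the complex of the two partners at ωB97M-V/def2-TZVP//B3LYP-D3(BJ)/def2-SVP in the gas phase that comes to 10.0 kcal/mol. The blind forecast of 32.0 kcal/mol for the barrier in electronic energy above the complex of the two partners at ωB97M-V/def2-TZVP//B3LYP-D3(BJ)/def2-SVP in the gas phase was 22.0 kcal/mol too high. The path closes with a reaction energy in electronic energy between the minima at the two ends of the path at ωB97M-V/def2-TZVP//B3LYP-D3(BJ)/def2-SVP in the gas phase that comes to -28.3 kcal/mol. At this level the step is more exothermic than the forecaster assumed.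

Let us turn to the geometry. We begin with the new carbon-carbon bond and write C2-C1 measuring 1.53 Å at the product end of the path. Beside it goes C2-C1 measuring 2.19 Å at the transition state. The forecast of 2.05 Å for C2-C1 was 0.14 Å too short, which counts as a hit. Next we take the proton and write O3-H3 measuring 0.97 Å at the reactant end of the path. Beside that we set O3-H3 measuring 0.99 Å at the transition state. The forecast of 1.25 Å for O3-H3 was 0.26 Å too long. Across the ring stands O8-H3 measuring 1.70 Å.

For the bonds we need a convention: by bond order is meant the Wiberg bond order in the IAO basis, by charge the IAO charge, at B3LYP-D3(BJ)/def2-SVP. In those terms the forming and breaking bonds show C2-C1 with a bond order of 0.26 at the transition state, O8-H3 with a bond order of 0.11 and O3-H3 with a bond order of 0.73. The other three bonds of the ring show C6-C1 with a bond order of 1.45, C6-O3 with a bond order of 1.18 and C2-O8 with a bond order of 1.71. Now we follow the motion itself: the path has a single stage, and along the path C2-C1 changes before O8-H3. For the proton, along the path O3-H3 and O8-H3 change together. C2-C1 stands at 27% of its change in bond order at the transition state. O8-H3 stands at 10% of its change in bond order, and O3-H3 stands at 11% of its change in bond order. On average the three forming and breaking bonds stand at 16% of their change in bond order. The blind forecast that the transition state would be central does not hold: this is an early transition state.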